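`CC(=O)[N-:7]/[N+:6](C)=[N:4]/C.C1CC1[CH:2]=[CH2:9]>>CC(=O)[N:7]1[N:6](C)[N:4](C)[C@@H:2](C2CC2)[CH2:9]1`

`C/[N:4]=[N+:6](\C)[N-:7]C(=O)C(F)(F)F.C1CC1[CH:2]=[CH2:9]>>C[N:4]1[N:6](C)[N:7](C(=O)C(F)(F)F)[CH2:9][C@H:2]1C1CC1`

Read from left to right, both reactions drawn here are of one class: each is a 1,3-dipolar cycloaddition of an azimine to an alkene.

The acetyl member and the trifluoroacetyl member share one alkene and one azimine core. The alkene is vinylcyclopropane: C2 is the alkene carbon that bears the cyclopropyl group, and C9 is its terminal methylene carbon. The azimine is a chain of three nitrogen atoms. N4 carries a methyl group and is double-bonded to N6; N6 carries a methyl group and a formal positive charge; N7 is singly bonded to N6, carries a formal negative charge and bears an acyl group. In the same step of each reaction, two bonds form: N4-C2 and N7-C9. The bond N4-N6 drops to a single bond, and so does C2-C9. The one group that changes sits on N7: an acetyl group in the acetyl member, a trifluoroacetyl group in the trifluoroacetyl member. N7 is a reacting atom, an end of the new bond N7-C9, and the carbonyl carbon of the group is bonded to it directly. The three fluorine atoms stand on the carbon next to that carbonyl carbon, where the acetyl group has three hydrogen atoms. Each product is a saturated five-membered ring of N7, N6, N4, C2 and C9, with the cyclopropyl group on C2, methyl groups on N4 and N6, and the acyl group on N7.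

The energies in both media rest on the geometries optimised in the gas phase; two barriers that lie 1.0 kcal/mol or less apart count as too close to call; all barriers here are electronic energies from one level, B3LYP-D3(BJ)/def2-SVP; the two barriers have the same kind of zero: the separated molecules. The members are compared by their endo transition states, and the exo ones are left out. In the gas phase one finds a barrier of 7.7 kcal/mol for the acetyl member and of 4.1 kcal/mol for the trifluoroacetyl member; the gap is 3.6 kcal/mol, and the lower barrier is the trifluoroacetyl member's. In a conductor-like polarizable continuum model of acetonitrile, the acetyl member has a barrier of 11.3 kcal/mol and the trifluoroacetyl member one of 9.6 kcal/mol; the trifluoroacetyl member's is the lower by 1.7 kcal/mol. Going from the gas phase to the conductor-like model of acetonitrile, the barrier of the acetyl member moves by +3.6 kcal/mol, that of the trifluoroacetyl member by +5.5 kcal/mol; the gap, the trifluoroacetyl member's barrier less the acetyl member's, goes from -3.6 kcal/mol to -1.7 kcal/mol: a move of 1.9 kcal/mol. Across 133 counted pairs of 124 reactions in this class, a single barrier moves by a median of 4.8 kcal/mol, the gap of a pair by a median of 1.0 kcal/mol, signs left aside; eight of ten gaps stay within 1.9 kcal/mol; where the gap is called in the gas phase, in 78 pairs, the order holds in the conductor-like model of acetonitrile in 51, turns in 3 and is too close to call in 24; this pair is one of those counted. When a further pair of the class is taken up, the gap in the gas phase stands for the gap in the conductor-like model of acetonitrile, give or take 1.9 kcal/mol in eight cases of ten; the barriers themselves move at least twice as far: 4.8 kcal/mol in the median against 1.0 kcal/mol; how true the continuum model is lies outside these numbers. Worked on this pair: a move of 1.9 kcal/mol, within the allowance of 1.9 kcal/mol; the trifluoroacetyl member has the lower barrier in the gas phase and in the conductor-like model of acetonitrile alike: the order holds.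

How often such an estimate holds was counted on some computed cases of the class; for further cases it may hold less often.

With the geometries unchanged, a better level, ωB97M-V/def2-TZVP, gives gas-phase barriers of 15.3 kcal/mol for the acetyl member and 13.0 kcal/mol for the trifluoroacetyl member. In acetonitrile, by the same solvent shifts as above, they become 18.9 kcal/mol for the acetyl member and 18.5 kcal/mol for the trifluoroacetyl member, so there the two barriers are too close to rank.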